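Both reacting ends of the diene `C1C[C:1](=[CH2:6])[C:7]1=[CH2:8]` are methylene carbons: C6 sits on C1 and C8 sits on C7, and each end carries only hydrogens. C1 and C7 are neighbours in a four-membered ring, closed by two further methylene groups. The partner is the aldehyde `FC(F)C[CH:9]=[O:4]`. Its carbonyl carbon C9 bears one hydrogen and a chain of two carbons that ends in two fluorines, and O4 carries nothing further. The one substituent next to a reacting atom therefore stands on the aldehyde side.

The reaction as drawn is `C1C[C:1](=[CH2:6])[C:7]1=[CH2:8].FC(F)C[CH:9]=[O:4]>>FC(F)C[C@H:9]1[CH2:8][C:7]2=[C:1](CC2)[CH2:6][O:4]1`. Two bonds form, C8-C9 and C6-O4, and a six-membered ring closes through C9, C8, C7, C1, C6 and O4. In the same step C7-C1 rises to a double bond, while C8-C7, C1-C6 and C9-O4 each drop to a single bond. C9 is a stereocentre in the product `FC(F)C[C@H]1CC2=C(CC2)CO1`. The fork lies in the name of the path: both paths make the same two bonds and reach the same product, and they are called endo and exo.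

The forecaster reasoned that the chain lacked a pi system and that only weak effects would remain. It judged that the endo arrangement would bring the chain into attractive contact with the diene. It reasoned that the exo arrangement would escape a small repulsive contact at C6 but give up those attractions. The forecaster argued that the unsubstituted diene end would keep that contact small, so the attraction should outweigh it. The forecaster expected that the endo path would have the lower barrier.

Energies are given in electronic energy at ωB97M-V/def2-TZVP//B3LYP-D3(BJ)/def2-SVP in the gas phase and a barrier is counted from the separated molecules, unless something else is named. The blind forecast that the endo path would have the lower barrier does not hold: the barrier in electronic energy above the separated molecules at ωB97M-V/def2-TZVP//B3LYP-D3(BJ)/def2-SVP in the gas phase on the exo path, 23.9 kcal/mol, and that on the endo path, 23.2 kcal/mol, are about the same. Read as a single gap, the barrier in electronic energy above the separated molecules at ωB97M-V/def2-TZVP//B3LYP-D3(BJ)/def2-SVP in the gas phase of the endo path and that of the exo path lie 0.7 kcal/mol apart, which counts as about the same. The endo path and the exo path lie too close to name a winner.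

Attention then passes to the two saddle points, where the forming bonds can be compared on each path. By bond order is meant the Wiberg bond order in the IAO basis, by charge the IAO charge, at B3LYP-D3(BJ)/def2-SVP. Of the two forming bonds, C8-C9 is further along than C6-O4 at the endo transition state, and C8-C9 is further along than C6-O4 at the exo transition state. On the way from the separated molecules to the product, the transition state is central in both paths. Set against each other atom by atom, the two paths are about the same in the share of its change in bond order that C8-C9 has made, the share of its change in bond order that C6-O4 has made, the charge on C8, the charge on C6, the charge on C9 and the charge on O4, all at the transition state.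

Both paths end in the same structure, and the reaction energy in electronic energy between the separate, relaxed molecules of the two sides at ωB97M-V/def2-TZVP//B3LYP-D3(BJ)/def2-SVP in the gas phase on the exo path, -25.2 kcal/mol, and that on the endo path, -25.2 kcal/mol, are about the same. The method used for the geometries offers a second pair of barriers: the barrier in electronic energy above the separated molecules at B3LYP-D3(BJ)/def2-SVP in the gas phase on the endo path, 18.1 kcal/mol, is higher than that on the exo path, 16.9 kcal/mol.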